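Student: How do I follow this ring closure from start to finish, and where along the way does the top of the hill lie?

Tutor: Begin at the reactant end, with the two molecules lying side by side and every bond still as drawn. One partner is `C1CC1[N+:1](=[CH2:7])[O-:4]`. Its nitrogen N1 carries a cyclopropyl ring and a formal positive charge, is double-bonded to the methylene carbon C7, and is single-bonded to the oxygen O4, which holds the formal negative charge. The other partner is `O=C(C(F)(F)F)[CH:3]=[CH2:6]`. It has a double bond between C3 and the terminal methylene carbon C6, and C3 bears the ketone carbonyl group, which in turn carries the trifluoromethyl group.

Now look at the product, `O=C(C(F)(F)F)[C@@H:3]1[CH2:7][N:1](C2CC2)[O:4][CH2:6]1`. Walk round its ring: C3, C7, N1, O4, C6 and back to C3. That is a ring of five atoms, with the cyclopropyl group still on N1 and the trifluoroacetyl group still on C3. Comparing the two ends tells you what has to happen. C7-C3 forms and O4-C6 forms. C7-N1 drops to a single bond, and C3-C6 drops to a single bond as well. The whole change reads `C1CC1[N+:1](=[CH2:7])[O-:4].O=C(C(F)(F)F)[CH:3]=[CH2:6]>>O=C(C(F)(F)F)[C@@H:3]1[CH2:7][N:1](C2CC2)[O:4][CH2:6]1`.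

The drawings leave several things open. How long are the two new bonds at different places along the way? Where does the transition state lie? How high is the barrier? Do the bonds change in one go or in separate phases?

To answer any of this we need conventions. For the energies, barriers are counted from the complex of the two partners; unless something else is named they are given in electronic energy, in the gas phase, at B3LYP-D3(BJ)/def2-SVP. For the electronic bookkeeping, the charges are IAO charges and the bond orders are of Wiberg's kind, in the IAO basis.

Take a place near the reactant side and look at the two gaps that have to close, the one between the carbons and the one between oxygen and carbon: at 23% of the stretch of the path in which the bonds change the electronic energy at B3LYP-D3(BJ)/def2-SVP in the gas phase is 4.5 kcal/mol above the complex of the two partners, with C7-C3 at 2.58 Å (bond order 0.11), O4-C6 at 2.13 Å (0.25).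

Next, the top. In the computed path the transition state lies at 51% of the stretch of the path in which the bonds change, and there the reacting atoms form a ring of five atoms, in the endo arrangement, with the ketone carbonyl group s-cis to the reacting C3-C6 double bond. What does it cost to get there? The calculation gives a barrier in electronic energy above the complex of the two partners at B3LYP-D3(BJ)/def2-SVP in the gas phase that comes to 9.0 kcal/mol. On the same geometries, a second treatment of the energy yields a barrier in electronic energy above the complex of the two partners at ωB97M-V/def2-TZVP//B3LYP-D3(BJ)/def2-SVP in the gas phase that comes to 10.2 kcal/mol.

How do the two new bonds compare at that top? The bond orders say that at the transition state, O4-C6 is further along than C7-C3. And the position of the top itself? Judged by how far the bond changes have come, the transition state is central.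

You also asked, in effect, whether there is any pause on the way. Along the path the bonds change in one stage.

Each new bond has its own midpoint on the path as well. For the oxygen end, O4-C6 is half changed at 48% of the stretch of the path in which the bonds change. For the carbon end, C7-C3 is half changed at 67% of that stretch.

Finally, go almost to the product end and look once more at the same two distances, now inside what is becoming the five-membered ring of the drawing: at 97% of the stretch of the path in which the bonds change the electronic energy at B3LYP-D3(BJ)/def2-SVP in the gas phase is 10.0 kcal/mol below the complex of the two partners, with C7-C3 at 1.71 Å (bond order 0.84), O4-C6 at 1.47 Å (0.91).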